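`CC(C)(c1cccc(Cl)c1)[C:1]#[CH:7].C[S:4][OH:3]>>CC(C)(c1cccc(Cl)c1)[C:1](=[CH2:7])[S@@:4](C)=[O:3]`

`CC(C)(CC#N)[C:1]#[CH:7].C[S:4][OH:3]>>CC(C)(CC#N)[C:1](=[CH2:7])[S@:4](C)=[O:3]`

Read from left to right, both reactions drawn here are of one class: each is a syn addition of a sulfenic acid to an alkyne over five centres, giving the vinyl sulfoxide.

The single change between the two structures is one substituent: the 3-chlorophenyl member carries a 3-chlorophenyl group where the cyanomethyl member carries a cyanomethyl group. Each alkyne is terminal. C7 is the end carbon and holds one hydrogen; C1 is the inner carbon and is bonded to a quaternary carbon that also bears two methyl groups. The changed group stands on this quaternary carbon, which is next to C1 and carries no label. The group is thus further off from the reacting atoms and is attached to no atom that gains or loses a bond. In the 3-chlorophenyl group, a benzene ring is bonded directly to the quaternary carbon and has its chlorine meta to that bond; in the cyanomethyl group, a methylene links the quaternary carbon to the cyano group. The partner in both reactions is the same methanesulfenic acid, in which S4 carries a methyl group and is bonded to O3, and O3 carries H3. In both members, C7-H3 forms, C1-S4 forms and O3-H3 breaks. C7-C1, a triple bond in the alkyne, is a double bond in the product, and the sulfur-oxygen bond, single in the acid, is drawn double. Each product is a vinyl sulfoxide: C1 bears S4 and the quaternary carbon, C7 is a methylene end holding the former H3, and S4 bears the methyl group and O3.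

The geometries come from the gas phase for both media; a barrier means, for both members, the height above the separated molecules; a gap is called only where it is larger than 1.0 kcal/mol; every barrier below is an electronic energy at B3LYP-D3(BJ)/def2-SVP. For the 3-chlorophenyl member the barrier in the gas phase is 3.2 kcal/mol, for the cyanomethyl member it is 6.5 kcal/mol, a gap of 3.3 kcal/mol with the 3-chlorophenyl member as the lower. In a conductor-like polarizable continuum model of toluene the calculation gives 5.1 kcal/mol for the 3-chlorophenyl member and 7.9 kcal/mol for the cyanomethyl member; the 3-chlorophenyl member's is the lower by 2.8 kcal/mol. The barriers move by +1.9 kcal/mol for the 3-chlorophenyl member and by +1.4 kcal/mol for the cyanomethyl member between the gas phase and the conductor-like model of toluene; the cyanomethyl member's barrier less the 3-chlorophenyl member's makes a gap of +3.3 kcal/mol before the change and of +2.8 kcal/mol after, a move of 0.5 kcal/mol. With 212 pairs of 169 reactions of this class counted, a barrier's move has a median size of 1.7 kcal/mol, a gap's move one of 0.2 kcal/mol, and eight of ten gaps move by no more than 0.4 kcal/mol; 99 of the pairs have a gap that is called in the gas phase: in the conductor-like model of toluene the order is kept in 94 of these, turned round in none and too close to call in 5; this pair is among those counted. When a further pair of the class is taken up, the gap in the conductor-like model of toluene is usually found within 0.4 kcal/mol of the gap in the gas phase; against a gap's 0.2 kcal/mol, a barrier's own median move is 1.7 kcal/mol: twice as much or more; what is counted is what the change of medium does to a pair's gap, not the error of the continuum model. The gap of this pair moves by 0.5 kcal/mol, which lies beyond the 0.4 kcal/mol that covers eight cases of ten; and the order stands: the lower barrier is the 3-chlorophenyl member's in the gas phase and in the conductor-like model of toluene.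

How often such an estimate holds was counted on some computed cases of the class; for further cases it may hold less often.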